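Which atoms of these two molecules become joined in this step, and what sits on each of them as drawn?

Let us read the groups at the reacting atoms straight from the drawing: `Clc1cccc([C:2]([CH:10]=[C:8]=[O:5])=[O:6])c1.CO[C:9]#[CH:4]>>CO[c:9]1[o:6][c:2](-c2cccc(Cl)c2)[cH:10][c:8](=[O:5])[cH:4]1`.

The step drawn here, read from left to right, is a [4+2] cycloaddition of an alpha-oxoketene with an alkyne to a 4H-pyran-4-one.

On the left stands the alpha-oxoketene `[O:5]=[C:8]=[CH:10][C:2](=[O:6])c1cccc(Cl)c1`. Its carbonyl carbon C2 bears a meta-chlorophenyl group, holds O6 by a double bond and is joined to C10 by a single bond. C10 carries one hydrogen and stands between C2 and C8. C8 is the ketene carbon: it carries no hydrogen and is double-bonded to C10 on one side and to O5 on the other. Beside it stands the alkyne `[CH:4]#[C:9]OC`, a methoxy group on C9 and one hydrogen on C4, with a triple bond between these two carbons.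

On the right stands `CO[c:9]1[cH:4][c:8](=[O:5])[cH:10][c:2](-c2cccc(Cl)c2)[o:6]1`, a single six-membered ring of five carbons and one oxygen. Reading round it, O6 is joined to C2, C2 to C10, C10 to C8, C8 to C4, C4 to C9, and C9 back to O6. C8 is the ring's carbonyl carbon, C9 bears the methoxy group, and C2 bears the meta-chlorophenyl group.

Two bonds are new on the product side: O6-C9 forms between the carbonyl oxygen and the methoxy-bearing carbon, and C8-C4 forms between the ketene carbon and the hydrogen-bearing alkyne carbon. No bond breaks as drawn. O6-C2 drops to a single bond, C10-C8 drops to a single bond, and C2-C10 rises to a double bond. C9-C4, triple on the left, is drawn double on the right.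

Electronic energies in the gas phase are used throughout; one set of geometries, optimised at B3LYP-D3(BJ)/def2-SVP, serves both levels; each reaction energy is taken between the separate, relaxed molecules of the two sides.

At B3LYP-D3(BJ)/def2-SVP this step's reaction energy is -75.8 kcal/mol; at ωB97M-V/def2-TZVP it is -70.8 kcal/mol; the shift is +5.0 kcal/mol.

Within the class, over 277 counted steps, the median shift is +6.0 kcal/mol, with eight of ten between +4.5 kcal/mol and +7.2 kcal/mol; this step, one of those counted, lies inside that span.

For a further step in this class, the class's rule gives its reaction energy at ωB97M-V/def2-TZVP as the one at B3LYP-D3(BJ)/def2-SVP plus 6.0 kcal/mol, give or take 1.5 kcal/mol, as far as that span reaches from the median; such a margin covers the move from one level to the other and says nothing of the error left at the second.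

On this step: -75.8 kcal/mol plus 6.0 kcal/mol gives -69.8 kcal/mol, where ωB97M-V/def2-TZVP gives -70.8 kcal/mol, a gap of 1.0 kcal/mol, inside the margin.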